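Bonds to be made and broken, named by atom label, are read from this reaction: `CO[C:3]#[CH:9].c1ccc2c(c1)O[BH:5]O2>>CO/[CH:3]=[CH:9]/[B:5]1Oc2ccccc2O1`. As drawn, from left to right, this step is a hydroboration of an alkyne by a free monomeric borane, boron and hydrogen adding to one side over four centres. The left side holds two molecules. Methoxyacetylene is a terminal alkyne, its triple bond between C3 and C9, with a methoxy group on C3 and a hydrogen on C9. Catecholborane is a five-membered ring of one boron, two oxygens and two carbons shared with a benzene ring. Its boron, B5, carries the hydrogen H5 outside that ring. The right side holds one molecule, an alkenyl boronic ester of catechol. Two bonds form. C9-B5 joins boron to the alkyne's terminal carbon, the one bearing a hydrogen on the left. C3-H5 places the hydrogen from boron on the carbon bearing the methoxy group. One bond breaks, B5-H5, and boron keeps C9 as its one partner outside the ring. C9-C3, a triple bond on the left, is drawn as a double bond on the right. On the right, C3 and C9 each bear one hydrogen. Across that double bond the methoxy group and the boron are drawn on opposite sides. A reaction energy here is the product side's energy less the reactant side's, taken between the separate, relaxed molecules of the two sides; energies, geometries and harmonic frequencies alike come from B3LYP-D3(BJ)/def2-SVP, gas phase; in this class two molecules become one; free energies are for ideal gases at 298.15 K, each species at 1 atm. A correction of +16.0 kcal/mol leads from this step's reaction energy of -68.3 kcal/mol in electronic energy to -52.3 kcal/mol in free energy. The entropy term alone comes to +12.3 kcal/mol: the product is one molecule where two moved and turned freely, and that motion is now vibration; the rest of the correction, +3.7 kcal/mol, is zero-point energy and thermal enthalpy. Whatever the class, over 22,021 computed steps in which two molecules become one, the largest with 28 non-hydrogen atoms, +18.1 kcal/mol is the median correction, and from +16.1 kcal/mol to +19.7 kcal/mol lie four in five; so a step of no known class is estimated by its electronic reaction energy plus 18.1 kcal/mol, with 2.0 kcal/mol as the margin. That count is mostly of cycloadditions, though, and a whole class of any kind can lie outside its margin, often at about 15 kcal/mol. Counting this class alone, 104 steps give a median correction of +15.4 kcal/mol, four in five between +13.8 kcal/mol and +16.6 kcal/mol; this step lies inside that range. Knowing the class sharpens the estimate: add 15.4 kcal/mol to the electronic reaction energy of a further step to reach the one in free energy, margin 1.6 kcal/mol (how far that range reaches from its median); both margins are on the correction between the two kinds of energy, neither on the level's own error. The coarser rule, worked on this step, gives -50.2 kcal/mol where the calculation has -52.3 kcal/mol: 2.1 kcal/mol apart, outside the coarser rule's margin of 2.0 kcal/mol. By the class's rule the estimate is -68.3 kcal/mol plus 15.4 kcal/mol, or -52.9 kcal/mol: a gap of 0.6 kcal/mol to the computed -52.3 kcal/mol, inside that rule's margin of 1.6 kcal/mol; of the two the class's rule lands nearer.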